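Which groups sit at the reacting atoms of `C[CH2:3][N:6]1[CH2:1][C@H:2]1CO>>C[CH2:3][C@H:2](CO)[N:6]=[CH2:1]`? The reactant `C[CH2:3][N:6]1[CH2:1][C@H:2]1CO` is an aziridine, a three-membered ring of N6, C1 and C2. N6 carries an ethyl group through its methylene carbon C3. C1 is the ring's methylene carbon, bearing two hydrogens. C2 is a ring carbon with one hydrogen and a hydroxymethyl group, and it is a stereocentre as drawn.

In this step a carbon-carbon bond forms, a carbon-carbon bond breaks, a carbon-nitrogen bond breaks and a carbon-nitrogen single bond becomes a double bond; the steps of its class, steps that start from one molecule, taken from two public data sets and computed anew, all share this pattern of bonds between the same elements. Membership goes by the changing bonds and by which of them share an atom, not by what else the molecule bears; the largest member has 10 non-hydrogen atoms.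

Where does the ethyl group end up? The C3-N6 bond breaks and the new C3-C2 bond forms, so the ethyl group passes from the nitrogen to the ring carbon that holds the hydroxymethyl group.

Which ring bond opens? C1-C2 breaks, which takes the three-membered ring apart and parts the two ring carbons.

What is new in the product? N6-C1 rises to a double bond. The product `[CH2:1]=[N:6][C@H:2]([CH2:3]C)CO` is an open-chain imine, with C1 as its methylene end, and C2 now bears an ethyl group, a hydroxymethyl group, one hydrogen and N6.

Electronic energies in the gas phase, barriers from the minimum at the reactant end of the path; both levels on geometries from B3LYP-D3(BJ)/def2-SVP. From B3LYP/def2-SVP to B3LYP-D3(BJ)/def2-SVP this step's barrier goes from 97.7 kcal/mol to 96.1 kcal/mol: by -1.6 kcal/mol. The class's own record, 162 steps computed alike: a median move of -0.6 kcal/mol, eight of ten from -1.7 kcal/mol to +0.2 kcal/mol: this step lies inside that span. A median move of -0.6 kcal/mol is less than the scatter around it: the allowance counts for more than the median; for a next step computed alike expect the barrier at B3LYP-D3(BJ)/def2-SVP within 1.1 kcal/mol of its barrier at B3LYP/def2-SVP plus the class's median: it held in eight of ten or more of these steps. Taken as it is, this step's barrier at B3LYP/def2-SVP misses the one at B3LYP-D3(BJ)/def2-SVP by 1.6 kcal/mol; adding the median gives 97.1 kcal/mol and leaves 1.0 kcal/mol: within the allowance. This step is itself among the 162 steps counted.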